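Read the drawing before anything else: `O(C(=O)c1ccc(Cl)c([c:4]1)N(C(=O)c1cnc2C(CCC(C)(c2n1)C)(C)C)C[CH:9]=[CH2:6])C>>c1cc(c2N(C(=O)c3nc4C(CCC(c4nc3)(C)C)(C)C)C[CH:9][CH2:6][c:4]2c1C(OC)=O)Cl`. C4 carries the unpaired electron and stands in the benzene ring between the carbon bearing the ester group and the carbon bearing nitrogen. That nitrogen holds the allyl group and the carbonyl group of an amide, and the ring carbon on its other side bears chlorine. C6 is the terminal methylene of the allyl group, joined by a double bond to C9, and C9 is linked through a methylene group to the nitrogen. One bond forms, C6-C4, and none breaks. C6-C9 becomes a single bond, and in the product the unpaired electron sits on C9.

As drawn, the step is an attack of an aryl radical on an allyl group that closes a six-membered ring.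

The drawing leaves several things open. How close do C6 and C4 stand at the saddle point? Has the double bond lengthened there, or does it look as it does in the reactant? What does the step cost, and where does it finish?

The optimised structures have C6-C4 measuring 2.36 Å at the saddle point and a C6-C4 distance of 1.52 Å at the path's end. For the allyl double bond, the computation finds C6-C9 of length 1.32 Å at the reactant end of the path, a C6-C9 distance of 1.34 Å at the transition state and a C6-C9 distance of 1.49 Å at the product end of the path.

Now the energies. The neural network potential OrbMol v2 produced structures and energies. For what follows, counting starts at the path's first minimum, in gas-phase free energy (low modes treated after Grimme, at 298 K and 1 atm). The step has a barrier of 7.8 kcal/mol. And where does it finish? The calculation assigns it a -31.1 kcal/mol reaction energy between the minima at either end. The barrier comes from a single initial conformer. The potential stands in for ωB97M-V in def2-TZVPD.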